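Student: How high is the barrier of this step, and is it one number or several?

Tutor: Begin with the structures: `n1c(NC(Nc2ccc(cc2)C)=O)c2c([n:6]c1)n(c(n2)-c1occc1)C.c1(F)ccc([CH2:2][Br:5])cc1>>n1c2c([n+:6]([CH2:2]c3ccc(cc3)F)cnc2NC(=O)Nc2ccc(cc2)C)n(C)c1-c1occc1.[Br-:5]`. N6 is a ring nitrogen that bears no hydrogen; its neighbours are a ring carbon with one hydrogen and a ring-fusion carbon. That fusion carbon also carries the nitrogen with the methyl group. C2 is a methylene carbon, and it bears Br5 and the fluorinated benzene ring. In the product N6 carries a formal positive charge and Br5 is a bromide anion. Between the two sides, N6-C2 forms and C2-Br5 breaks. The change drawn is a halide displacement at carbon by a pyridine-type ring nitrogen.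

How high does the saddle point stand? How does that height change with the kind of energy, and with the zero of the count?

For the numbers here, gas-phase electronic energy is meant, counted from the isolated molecules, where nothing else is named. Both energies and geometries were taken from a neural network potential named OrbMol v2. The calculation gives this step a barrier that comes to 28.7 kcal/mol above the isolated molecules, in electronic energy. The barrier rests on one initial conformer.

Now the kind of energy. The treatment of low modes after Grimme places each vibration's entropy between that of a harmonic oscillator and that of a free rotor, the softer vibrations nearer the rotor, while zero-point energy and enthalpy stay harmonic. With that treatment, the same saddle point carries a barrier that comes to 43.8 kcal/mol above the isolated molecules, in free energy (low modes treated after Grimme, 298 K, 1 atm). Free energy in place of electronic energy raises the barrier measured from the isolated molecules by 15.1 kcal/mol.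

That leaves the zero of the count, and two partners offer two of them. The second zero brings a barrier that comes to 33.4 kcal/mol above the two partners' complex, in electronic energy. The electronic barrier is 4.7 kcal/mol higher from the partners' complex than from the isolated molecules. Beside it stands a barrier that comes to 34.3 kcal/mol above the complex of the two partners, in free energy. The potential was built to copy ωB97M-V with def2-TZVPD.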